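What is the barrier of this step at two kinds of calculation, and what do I allow for on a next step of its class?

Begin with the groups at the reacting atoms in the reaction as drawn: `CCC(=O)c1ccc([C:6]2=[CH:1][C:2](=[O:10])[C:8](=[O:9])[O:5]2)cc1>>CCC(=O)c1ccc([C:6]([CH:1]=[C:2]=[O:10])=[O:5])cc1.[C-:8]#[O+:9]`. The step drawn here, read from left to right, is a loss of carbon monoxide from a furan-2,3-dione to an alpha-oxoketene.

The reactant holds a ring of five atoms, four carbons and one oxygen. O5 is that oxygen, and it is joined to C6 and to C8. C6 carries a benzene ring, which bears a propanoyl group at the position opposite, and C6 is double-bonded to C1. C1 carries one hydrogen and is joined to C2. C2 is a ketone carbon that holds O10 and stands between C1 and C8. C8 holds O9, and with O5 it makes an ester group inside the ring, so the two carbonyl groups are neighbours. None of the atoms of the benzene ring or the propanoyl group carries a label, and the drawn structures show these groups unchanged.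

Two bonds break, O5-C8 and C8-C2, and these are the two links that tie C8 to the ring. C8 departs with O9 as carbon monoxide, and C8-O9 rises to a triple bond. O5-C6 rises to a double bond, C2-C1 rises to a double bond, and C1-C6 drops to a single bond. The ring is gone. C6 is now a ketone carbon that keeps the benzene ring and holds O5, and C2 is the ketene end, bound to C1 and O10.

The geometries come from B3LYP-D3(BJ)/def2-SVP; the barriers, electronic energies in the gas phase, count from the reactant at its lowest located minimum. -0.4 kcal/mol: by so much this step's barrier moves from B3LYP-D3(BJ)/def2-SVP, 28.3 kcal/mol, to ωB97M-V/def2-TZVP, 27.9 kcal/mol. For that change the class's median is -0.5 kcal/mol over 219 steps computed alike; eight of ten lie between -2.4 kcal/mol and +0.3 kcal/mol; this step lies inside that span. A small median move, -0.5 kcal/mol: on a next step of this class computed alike allow for 1.9 kcal/mol around the barrier at B3LYP-D3(BJ)/def2-SVP with the median added: so near the sum came to the barrier at ωB97M-V/def2-TZVP in eight of ten or more of these steps. For this step too the sum came within the allowance: 27.8 kcal/mol, 0.1 kcal/mol from its barrier at ωB97M-V/def2-TZVP.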